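In the reaction as drawn, `F/[CH:4]=[CH:8]/[CH:1]=[CH2:2].C[Si](C)(C)C[CH:6]=[O:9]>>C[Si](C)(C)C[C@@H:6]1[C@H:4](F)[CH:8]=[CH:1][CH2:2][O:9]1`, the fluorinated chain of four carbons carries its fluorine on the terminal carbon C4, while C2 at the opposite terminus is a bare methylene end. In the other molecule the aldehyde carbon C6, double-bonded to O9, bears a trimethylsilylmethyl group. As drawn, from left to right, this step is a hetero-Diels-Alder reaction of a diene with a heterodienophile. Two bonds form, C4-C6 and C2-O9. C8-C1 rises to a double bond, and C4-C8, C1-C2 and C6-O9 each drop to a single bond. The product is a six-membered ring containing O9, and the two substituents end up on neighbouring ring atoms: the fluorine on C4, the trimethylsilylmethyl group on C6.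

The saddle point and the minima on both sides were optimised at B3LYP-D3(BJ)/def2-SVP. At the saddle point the reacting atoms form a ring of six atoms, and its shape is endo. Every other level in this discussion is a single point on those same structures. Two questions are open for this one case. How high is the barrier at each level? And how large is the shift at each level against the level of the geometry?

Unless something else is named, an energy here is an electronic energy at B3LYP-D3(BJ)/def2-SVP in the gas phase and a barrier is counted from the separated molecules. For the saddle point, the calculation finds a barrier that comes to 22.4 kcal/mol above the separated molecules, in electronic energy at B3LYP-D3(BJ)/def2-SVP in the gas phase. Across the whole step it finds a reaction energy of -23.3 kcal/mol between the separate, relaxed molecules of the two sides, in electronic energy at B3LYP-D3(BJ)/def2-SVP in the gas phase.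

The next level to take up has a name that differs from the geometry's own by the dispersion term alone. Its single point on the saddle point comes to a barrier that comes to 30.3 kcal/mol above the separated molecules, in electronic energy at B3LYP/def2-SVP//B3LYP-D3(BJ)/def2-SVP in the gas phase. For the whole step, the same level yields a reaction energy of -15.3 kcal/mol between the separate, relaxed molecules of the two sides, in electronic energy at B3LYP/def2-SVP//B3LYP-D3(BJ)/def2-SVP in the gas phase. In electronic energy in the gas phase, the change from B3LYP-D3(BJ)/def2-SVP to B3LYP/def2-SVP//B3LYP-D3(BJ)/def2-SVP raises the barrier, counted from the separated molecules, by 7.9 kcal/mol.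

What happens when the basis set stays and another functional takes over? That single point delivers a barrier that comes to 25.9 kcal/mol above the separated molecules, in electronic energy at ωB97X-D/def2-SVP//B3LYP-D3(BJ)/def2-SVP in the gas phase, and for the step a reaction energy of -28.8 kcal/mol between the separate, relaxed molecules of the two sides, in electronic energy at ωB97X-D/def2-SVP//B3LYP-D3(BJ)/def2-SVP in the gas phase. In electronic energy in the gas phase, the change from B3LYP-D3(BJ)/def2-SVP to ωB97X-D/def2-SVP//B3LYP-D3(BJ)/def2-SVP raises the barrier, counted from the separated molecules, by 3.5 kcal/mol.

Two levels then share one functional and differ in basis set. The first of this pair gives a barrier that comes to 27.0 kcal/mol above the separated molecules, in electronic energy at M06-2X/6-311+G(d,p)//B3LYP-D3(BJ)/def2-SVP in the gas phase. The whole step there comes to a reaction energy of -25.6 kcal/mol between the separate, relaxed molecules of the two sides, in electronic energy at M06-2X/6-311+G(d,p)//B3LYP-D3(BJ)/def2-SVP in the gas phase. In electronic energy in the gas phase, the change from B3LYP-D3(BJ)/def2-SVP to M06-2X/6-311+G(d,p)//B3LYP-D3(BJ)/def2-SVP raises the barrier, counted from the separated molecules, by 4.6 kcal/mol. Its partner gives a barrier that comes to 28.3 kcal/mol above the separated molecules, in electronic energy at M06-2X/def2-TZVP//B3LYP-D3(BJ)/def2-SVP in the gas phase. For the step, this second basis set yields a reaction energy of -24.1 kcal/mol between the separate, relaxed molecules of the two sides, in electronic energy at M06-2X/def2-TZVP//B3LYP-D3(BJ)/def2-SVP in the gas phase. In electronic energy in the gas phase, the change from B3LYP-D3(BJ)/def2-SVP to M06-2X/def2-TZVP//B3LYP-D3(BJ)/def2-SVP raises the barrier, counted from the separated molecules, by 5.9 kcal/mol.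

One functional remains, and it carries a dispersion term of its own name. On the same saddle point it delivers a barrier that comes to 24.2 kcal/mol above the separated molecules, in electronic energy at PBE0-D3(BJ)/def2-TZVP//B3LYP-D3(BJ)/def2-SVP in the gas phase. The step as a whole comes to a reaction energy of -24.7 kcal/mol between the separate, relaxed molecules of the two sides, in electronic energy at PBE0-D3(BJ)/def2-TZVP//B3LYP-D3(BJ)/def2-SVP in the gas phase. In electronic energy in the gas phase, the change from B3LYP-D3(BJ)/def2-SVP to PBE0-D3(BJ)/def2-TZVP//B3LYP-D3(BJ)/def2-SVP raises the barrier, counted from the separated molecules, by 1.8 kcal/mol.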